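`c1ccc([N-:7][N+:6]#[CH:8])cc1.CC(C)[C:9]#[CH:3]`

Can you take me through how the ring of this product gets built, atom by atom?

Gladly, and we begin with the ring of five atoms in which the bonds change: N7, N6 and C8 come from one molecule, C9 and C3 from the other. The reaction as drawn is `c1ccc([N-:7][N+:6]#[CH:8])cc1.CC(C)[C:9]#[CH:3]>>CC(C)[c:9]1[n:7](-c2ccccc2)[n:6][cH:8][cH:3]1`. The step drawn here, read from left to right, is a 1,3-dipolar cycloaddition of a nitrile imine to an alkyne.

Take the left-hand molecule, `[CH:8]#[N+:6][N-:7]c1ccccc1`. A phenyl group stands on N7, which carries a negative formal charge. N7 is bonded to N6, which carries a positive formal charge, and N6 is joined by a triple bond to C8, which bears one hydrogen. The other molecule, `[CH:3]#[C:9]C(C)C`, has a triple bond between C9 and C3: C9 carries the isopropyl group and C3 carries a hydrogen. Now read the right-hand side, `CC(C)[c:9]1[cH:3][cH:8][n:6][n:7]1-c1ccccc1`. There N7 still holds the phenyl group, C9 still holds the isopropyl group, and the five atoms are closed into one ring. Comparing the two sides, two bonds form: C8-C3 joins the carbon end of the chain to the hydrogen-bearing alkyne carbon, and N7-C9 joins the phenyl-bearing nitrogen to the isopropyl-bearing alkyne carbon. No bond breaks as drawn.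

What is open is how the path runs between these two sides. Before we walk it, the conventions: the level is B3LYP-D3(BJ)/def2-SVP in the gas phase, the energies are given in electronic energy and a barrier is counted from the complex of the two partners, unless something else is named, and the bond orders are of Wiberg's kind, in the IAO basis.

Begin with the pairs C8-C3 and N7-C9. 1% into the stretch of the path in which the bonds change, the electronic energy at B3LYP-D3(BJ)/def2-SVP in the gas phase stands at 7.5 kcal/mol above the complex of the two partners; C8-C3 is 2.56 Å long (bond order 0.08), N7-C9 is 2.73 Å long (0.06).

Where does the transition state lie? The transition state comes at 15% of the stretch of the path in which the bonds change. How far have C8-C3 and N7-C9 come there, as a pair? The two forming bonds have made 15% of their change in bond order at the transition state, on average: by that measure (under 40% early, over 60% late) it is early; where it lies on the way, in per cent of the stretch, is another measure. The climb to the transition state comes out as a barrier of 10.1 kcal/mol at B3LYP-D3(BJ)/def2-SVP in the gas phase, in electronic energy, above the complex of the two partners. A second calculation gives a barrier of 12.9 kcal/mol at ωB97M-V/def2-TZVP//B3LYP-D3(BJ)/def2-SVP in the gas phase, in electronic energy, above the complex of the two partners.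

Do the two new bonds change together or one after the other? Along the path N7-C9 lags behind C8-C3. C8-C3 reaches half of its change at 35% of the stretch of the path in which the bonds change, and N7-C9 reaches half of its change at 58% of that stretch. The path has a single stage.

Turn again to C8-C3 and N7-C9, now beyond the transition state. 74% into the stretch of the path in which the bonds change, the electronic energy at B3LYP-D3(BJ)/def2-SVP in the gas phase stands at 52.7 kcal/mol below the complex of the two partners; C8-C3 is 1.46 Å long (bond order 1.15), N7-C9 is 1.84 Å long (0.85). The point at 74% of that stretch is not the path's end: its energy stands 46.7 kcal/mol above the minimum at the product end of the path. For the step as a whole, the calculation gives a reaction energy of -99.4 kcal/mol at B3LYP-D3(BJ)/def2-SVP in the gas phase, in electronic energy, between the minima at the two ends of the path.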